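What happens when this aryl azide meets cyclopropene, and how high is the barrier of that step?

Start from the drawing: `Clc1ccc([N:9]=[N+:6]=[N-:2])cc1.C1[CH:8]=[CH:4]1>>Clc1ccc([N:9]2[N:6]=[N:2][C@H:4]3C[C@@H:8]23)cc1`. On the left stands an azide, a chain of three nitrogens, N9, N6 and N2. N9 sits at the inner end of that chain and carries the aryl ring, and the ring bears a chlorine at the para position. N6 in the middle has a formal positive charge. N2 at the free end has a formal negative charge and carries no group at all. The other molecule is cyclopropene, a three-membered ring of carbons. Its double bond runs between C8 and C4, each of which carries one hydrogen, and the third ring carbon is a methylene group joined to both. So the reacting carbons bear no substituent, while one end of the azide bears the aryl group and the other end bears nothing.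

Now read across the arrow. On the right, N9 has a new neighbour, C8, and N2 has a new neighbour, C4, so both ends of the azide chain have attached to the alkene carbons. N9-C8 forms and N2-C4 forms in the same step. Counting round the new ring gives N9, N6, N2, C4 and C8, which makes five atoms, and this ring shares the C8-C4 edge with the three-membered ring. N9 now has three single bonds, to the aryl group, to N6 and to C8. N9-N6 drops to a single bond, and C8-C4 drops to a single bond. N2-N6 is drawn as a double bond on both sides of the arrow. The formal charges of the azide are gone from the product, and the chlorine and the aryl ring are drawn unchanged. Between the two sides lies one saddle point, and there the reacting atoms form a ring of five atoms. The question now is how high that saddle point stands.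

No structure was relaxed in a solvent: each number there rests on single points at the gas-phase geometries and is set against the gas phase; energies are electronic, at B3LYP-D3(BJ)/def2-SVP, the barrier counted from the complex of the two partners; 0.5 kcal/mol or less counts as about the same. The calculation finds a barrier of 13.9 kcal/mol in the gas phase. Acetonitrile raises the barrier by 0.3 kcal/mol in the conductor-like model and lowers it by 0.5 kcal/mol in SMD: both count as about the same as in the gas phase. Toluene raises the barrier by 0.2 kcal/mol in the conductor-like model and lowers it by 0.9 kcal/mol in SMD: the first counts as about the same as in the gas phase. Between the two solvents in the conductor-like model the barrier differs by 0.1 kcal/mol, which counts as about the same. Charges are IAO charges. The labelled atoms are the three azide nitrogens N9, N6 and N2 and the two alkene carbons C8 and C4, where N9-C8 and N2-C4 form and N9-N6 and C8-C4 drop to a single bond. At the transition state the labelled atoms bear 0.20 e less charge, signs aside, than at the reactant end of the path. Of every 100 of the 7,221 steps computed alike whose labelled atoms bear over 0.10 e less charge, signs aside, at the transition state, acetonitrile in the conductor-like model lowers the barrier in 31, leaves it about the same in 37 and raises it in 32: this step is one of the 37 with about the same barrier; in SMD acetonitrile leaves this step's barrier about the same.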